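`[H]/N=C1\C[O:2]\[C:5]1=N\[H]` and `[CH2:11]=[CH2:10]` open the first reaction. The molecule with the ring holds four ring atoms: O2, C5, a further carbon and a methylene carbon. C5 and the further carbon are bonded to each other, and each bears an imino group outside the ring, a carbon-nitrogen double bond with a hydrogen on the nitrogen. O2 is bonded to C5 on one side and to the methylene carbon on the other. The methylene carbon carries two hydrogens; C5 and O2 carry none. The other molecule is ethylene, with C10 and C11 joined by a double bond and two hydrogens on each carbon.

`CC(C)=C(C)[N:9]=[C:6]=N` and `[H][H]` open the second reaction. The heavier molecule is a carbodiimide, and it has no ring. Its core is a chain of N9, C6 and an unlabelled nitrogen, with C6 in the middle and a double bond to each nitrogen. The unlabelled nitrogen carries one hydrogen. N9 carries an alkenyl group: a carbon with one methyl group, double-bonded to a carbon with two methyl groups. The other molecule is molecular hydrogen, Ha bonded to Hb and to nothing else.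

The first reaction ends at `[H]/N=C1\C[O:2][CH2:10][CH2:11]\[C:5]1=N\[H]`. What has to change to get from the ring of four atoms to this ring of six? C5-O2 breaks, and ethylene enters at the gap. C11-C5 forms and C10-O2 forms. C10-C11 drops to a single bond.

Walking round the new ring from O2, the atoms are C10, C11, C5, the further carbon, the methylene carbon and back to O2. C10 and C11 are now methylene carbons of the ring. O2 still has two carbon neighbours, one of them new, and C5 has C11 in the place of O2. Both imino groups stay on their carbons, and every atom drawn on the left is found again on the right.

The second reaction ends at `[H]/N=[CH:6]/[NH:9]C(C)=C(C)C`. Where do Ha and Hb end up? Hb-Ha breaks, C6-Ha forms and N9-Hb forms, each hydrogen going to its own end of the carbon-nitrogen double bond. N9-C6 drops to a single bond.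

Along the chain, the unlabelled nitrogen keeps its hydrogen and its double bond to C6. C6 now carries Ha. N9 now bears Hb, C6 and the alkenyl group. That group's carbon-carbon double bond and three methyl groups stand in the drawing as they did at the start.

Counted by what changes, the two reactions run alike: two bonds form, one bond breaks and one double bond drops to a single bond. Ethylene's carbons C10 and C11, with O2 and C5, make up a ring of four atoms at the transition state. Ha and Hb, with N9 and C6, make up a ring of four atoms at the transition state of the carbodiimide's reaction.

The drawings part in much else. In the first reaction a ring bond breaks, and the product has a ring of six atoms; the second reaction has no ring at either end, and the bond that breaks is the one bond of molecular hydrogen. The double bond that drops is a carbon-carbon bond in the first reaction and a carbon-nitrogen bond in the second, where the carbon-carbon double bond of the alkenyl group stays out of the change. The atoms at the changing bonds are carbon and oxygen in the first reaction; in the second they are carbon, nitrogen and hydrogen.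

Across the two drawings, one or more of the bonds that form or break in the second reaction end at a hydrogen atom, in the first reaction none does; both start from two molecules and end as one; the two are paired because their electronic barriers lie within 5.0 kcal/mol, their heavy atoms within three, they share no molecule and are not of one class.

Each barrier is counted from the separated molecules; all stand at ωB97M-V/def2-TZVP on geometries from B3LYP-D3(BJ)/def2-SVP in the gas phase. Zero-point and thermal terms come from a frequency calculation at B3LYP-D3(BJ)/def2-SVP, at 298.15 K.

For the first reaction, in kcal/mol: 61.8 in electronic energy, 61.8 with zero-point energy, 61.1 as an enthalpy, 72.6 as a free energy (harmonic, 1 atm), 70.9 as a free energy (low modes after Grimme, 1 M).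

From electronic energy to free energy, the second reaction's barrier in kcal/mol reads 65.1 (electronic energy), 66.4 (zero-point energy added), 64.7 (enthalpy), 73.7 (free energy, harmonic, 1 atm), 71.7 (free energy, low modes after Grimme, 1 M).

From 1 atm to 1 M both free-energy barriers fall by 1.9 kcal/mol at 298.15 K (RT ln 24.46): in each reaction two molecules become one saddle point. Apart from the standard state, the last step moves the first reaction's barrier by +0.2 and the second's by -0.1 kcal/mol: the low modes' treatment after Grimme.

In electronic energy the second reaction's barrier is the higher by 3.3 kcal/mol; in free energy (low modes after Grimme, 1 M) the two lie within 1.0 kcal/mol of each other: the gap has closed to within that mark.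

Zero-point energy gives -1.3, the step to enthalpy +1.0, the step to free energy +2.5 and the last step +0.3 kcal/mol to the first reaction's barrier less the second's: in sum +2.5 kcal/mol, from -3.3 kcal/mol in electronic energy to -0.8 kcal/mol in free energy (low modes after Grimme, 1 M); a plus raises the first reaction's barrier against the second's.

No other step moves the gap as far as the step to free energy does; among pairs of this kind (a hydrogen at the changing bonds in one reaction alone; both from two molecules to one) chosen as this one is, computed alike, in which one step leads at all, it is that step in 42 of every 100; the step to free energy and zero-point energy pull against each other.

Going from enthalpy to free energy (harmonic, 1 atm) moves the first reaction's barrier by +11.5 and the second reaction's by +9.0 kcal/mol: the first reaction's step is the higher by 2.5 kcal/mol.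

The first reaction's step from enthalpy to free energy (harmonic, 1 atm), +11.5 kcal/mol, by its parts: +10.4 from translation, +4.2 from rotation, -3.1 kcal/mol from vibrations.

Of the second reaction's step of +9.0 kcal/mol from enthalpy to free energy (harmonic, 1 atm), translation gives +8.4, rotation +0.9, the vibrations -0.3 kcal/mol.

The gap between the two steps comes from the motion of whole molecules (translation and rotation), 5.3 kcal/mol; 2.8 kcal/mol of it is taken back by the vibrations; in 82 of 100 pairs of this kind in which this step leads the larger of the two differences comes from the motion of whole molecules.

In 67 of 100 pairs of this kind the zero-point step is the lower where a hydrogen is among the atoms whose bonds form or break; in this pair it is the other way round; here every pair of the kind is counted, whichever step leads, and only the two zero-point steps are compared.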